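`O=C[C:9](=[CH2:8])[CH2:3][N:5]=[N+:7]=[N-:2]`

Which groups sit at the reacting atoms? C3 is a methylene carbon that bears the azide through N5, and its neighbour C9 carries the aldehyde group and a double bond to the methylene end C8. In the azide, N7 has the formal positive charge and the terminal N2 the formal negative charge. The step as drawn is `O=C[C:9](=[CH2:8])[CH2:3][N:5]=[N+:7]=[N-:2]>>O=C[C:9]([CH2:8][N:2]=[N+:7]=[N-:5])=[CH2:3]`.

As drawn, from left to right, this step is a [3,3]-sigmatropic shift of an allylic azide (Winstein rearrangement). The molecules on the two sides of this step are the same, though atoms have changed places: the step is degenerate.

Which bonds change between these atoms? N5-C3 breaks and N2-C8 forms. C3-C9 rises to a double bond and C9-C8 drops to a single bond.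

What is new in the product? C8 now bears the azide through N2, C3 is the methylene end of the double bond to C9, and the terminal nitrogen is N5 with the formal negative charge.

One level throughout, B3LYP-D3(BJ)/def2-SVP, gas phase, geometries and harmonic frequencies included; in this class one molecule passes through the saddle point; each barrier is taken from the reactant at its lowest located minimum. The energy that vibrations keep at absolute zero, the zero-point energy, differs between starting point and saddle point: that difference is added to the electronic barrier. A correction of -1.0 kcal/mol leads from this step's barrier of 27.6 kcal/mol in electronic energy to 26.6 kcal/mol with zero-point energy.

-1.3 kcal/mol is the median correction over 141 of the class's steps, and -1.6 kcal/mol to -1.1 kcal/mol holds four in five of them; the step told here lies over that range. With 1.3 kcal/mol taken off, the electronic barrier met the barrier with zero-point energy within 0.3 kcal/mol in at least four of five counted steps; the same serves for a further step of the class. For this step the median correction gives 26.3 kcal/mol, the computed barrier 26.6 kcal/mol: a gap of 0.3 kcal/mol, inside the margin; the margin is the longer of that range's two sides from the median, so a step beyond the end nearer the median can still lie inside it.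

How often such an estimate holds was counted on some computed cases of the class; for further cases it may hold less often.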